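`C/N=[CH:1]\[C:5](=[O:2])[NH:7]O`

Let us start with the bonds, colleagues. N7-C1 forms, C5-C1 breaks, and N7-C5 breaks. We write the reactant as `C/N=[CH:1]\[C:5](=[O:2])[NH:7]O`. In it the carbonyl carbon C5 stands between the imine carbon C1 and the hydroxylamine nitrogen N7, and it carries O2. The products are `[O+:2]#[C-:5]` and `C/N=[CH:1]\[NH:7]O`. So C5 leaves with its oxygen as carbon monoxide, and the two atoms that held it, C1 and N7, are joined to each other directly.

At the saddle point three of the four labelled atoms, C1, C5 and N7, make up a ring. O2 hangs outside that ring on C5, and its bond to C5 is drawn double in the reactant and triple in the carbon monoxide.

Now we need an energy, and a convention to go with it. For everything that we write on the board from here, barriers are counted from the minimum at the reactant end of the path; unless something else is named they are given in electronic energy, in the gas phase, at B3LYP-D3(BJ)/def2-SVP. The saddle point and the minima on both sides were optimised there, and each of the other levels is a single point on those structures.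

What is open? How high is the climb to this three-atom ring? What does the dispersion term do to it? And what happens to the number when we take the same structures to another level?

We take the shifts ahead of the barriers themselves. We begin with the dispersion term: at B3LYP-D3(BJ)/def2-SVP, in electronic energy, the D3(BJ) dispersion term lowers the barrier, counted from the minimum at the reactant end of the path, by 1.1 kcal/mol. Then we turn to the range-separated level with the triple-zeta basis: in electronic energy in the gas phase, the change from B3LYP-D3(BJ)/def2-SVP to ωB97M-V/def2-TZVP//B3LYP-D3(BJ)/def2-SVP moves the barrier, counted from the minimum at the reactant end of the path, by 0.7 kcal/mol, which counts as about the same.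

With the shifts on the board we can write the barriers next to them, for the extrusion of C5 and O2 from between C1 and N7: keeping the structures of the saddle point and of the minima on both sides as B3LYP-D3(BJ)/def2-SVP gave them, the barrier in electronic energy above the minimum at the reactant end of the path in the gas phase is 74.4 kcal/mol at B3LYP-D3(BJ)/def2-SVP, 75.5 kcal/mol at B3LYP/def2-SVP and 75.1 kcal/mol at ωB97M-V/def2-TZVP.

The reaction energies get a corner of the board to themselves, and we go through the levels in the same order. For the geometry's own level we write a reaction energy of 16.3 kcal/mol in electronic energy between the minima at the two ends of the path at B3LYP-D3(BJ)/def2-SVP in the gas phase. With the dispersion term left out, the calculation gives a reaction energy of 16.2 kcal/mol in electronic energy between the minima at the two ends of the path at B3LYP/def2-SVP//B3LYP-D3(BJ)/def2-SVP in the gas phase. The third entry in that corner is a reaction energy of 9.9 kcal/mol in electronic energy between the minima at the two ends of the path at ωB97M-V/def2-TZVP//B3LYP-D3(BJ)/def2-SVP in the gas phase.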